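`C[Si](C)(C)/[CH:3]=[CH:4]\C.C[C:8](=[O:2])[O:6][OH:10]>>C[Si](C)(C)[C@H:3]1[C@@H:4](C)[O:10]1.C[C:8]([OH:2])=[O:6]`

`CC(C)/[CH:3]=[CH:4]\C.C[C:8](=[O:2])[O:6][OH:10]>>CC(C)[C@@H:3]1[C@H:4](C)[O:10]1.C[C:8]([OH:2])=[O:6]`

Read from left to right, both reactions drawn here are of one class: each is an epoxidation of an alkene by a peracid (the Prilezhaev reaction).

In the trimethylsilyl member and the isopropyl member alike, the oxidant is peracetic acid: C8 carries a methyl group and the carbonyl oxygen O2, and a chain from C8 runs through O6 to O10, which bears H10. The partner in each member is an alkene with the double bond C3-C4, and C4 carries a methyl group. In both reactions O10 passes to the alkene: C4-O10 and C3-O10 form, and C4-C3 drops to a single bond. O10-O6 breaks, O10-H10 breaks, and H10-O2 forms. Within the acid fragment, C8-O2 drops to a single bond and O6-C8 rises to a double bond. The one group that is changed stands on C3: a trimethylsilyl group, bonded through silicon, in the trimethylsilyl member, and an isopropyl group, bonded through its methine carbon, in the isopropyl member. C3 gains a bond to O10, so the changed group sits directly on a reacting atom. The products of each member are acetic acid and an epoxide, a three-membered ring with one oxygen. Acetic acid holds the former H10 on O2. The epoxide ring consists of C3, C4 and O10, and the methyl group and the changed group stay on their carbons.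

The zero of both barriers is the separated molecules; each structure is the one optimised at B3LYP-D3(BJ)/def2-SVP, whatever the level of its energy; the numbers compared are electronic energies in the gas phase; no lower barrier is named where the two lie within 1.0 kcal/mol.

At M06-2X/def2-TZVP the calculation gives 26.1 kcal/mol for the trimethylsilyl member and 24.5 kcal/mol for the isopropyl member: the two lie 1.6 kcal/mol apart, and the isopropyl member has the lower barrier.

The trimethylsilyl member's barrier stands at 21.8 kcal/mol and the isopropyl member's at 20.6 kcal/mol at ωB97M-V/def2-TZVP; the gap is 1.2 kcal/mol, and the lower barrier is the isopropyl member's.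

Between M06-2X/def2-TZVP and ωB97M-V/def2-TZVP the two barriers move by -4.3 kcal/mol (the trimethylsilyl member) and -3.9 kcal/mol (the isopropyl member); taken as the isopropyl member's barrier less the trimethylsilyl member's, the gap is -1.6 kcal/mol at M06-2X/def2-TZVP and -1.2 kcal/mol at ωB97M-V/def2-TZVP, a move of 0.4 kcal/mol.

Over 570 counted pairs, made of 412 reactions of this class, the sizes of the moves have these medians: 4.1 kcal/mol for a barrier, 0.2 kcal/mol for a gap; for eight of ten gaps the move is 0.5 kcal/mol or less; 443 of the pairs have a gap that is called at M06-2X/def2-TZVP: at ωB97M-V/def2-TZVP the order is kept in 422 of these, turned round in none and too close to call in 21; the count takes in this pair too.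

Should a further pair of this class come up, the gap at ωB97M-V/def2-TZVP is estimated as the gap at M06-2X/def2-TZVP, plus or minus 0.5 kcal/mol in eight cases of ten; a single barrier is another matter: its median move, 4.1 kcal/mol, is at least twice the gap's, 0.2 kcal/mol; how true either level is lies outside these numbers.

The gap of this pair moves by 0.4 kcal/mol, which lies within the 0.5 kcal/mol that covers eight cases of ten; the pair's order holds: the isopropyl member has the lower barrier at M06-2X/def2-TZVP and at ωB97M-V/def2-TZVP.

How often such an estimate holds was counted on some computed cases of the class; for further cases it may hold less often.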